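In `C[C:2](=O)[C@@H:4](N)[C@H:3](C)[O:6]O` the carbon C4 carries an amino group, a hydrogen and the acetyl carbon C2, and it is bonded to C3. C3 in turn bears a methyl group, a hydrogen and the hydroperoxy oxygen O6, whose other neighbour is the hydroxyl oxygen. C2 is a ketone carbon with a methyl group of its own. The products are the enamine `C/[CH:3]=[CH:4]/N` and the peroxy acid `C[C:2](=O)[O:6]O`, so the acetyl group must leave C4 and end up on O6. In terms of bonds, C4-C2 breaks and C3-O6 breaks, while C2-O6 forms; C3-C4, drawn single in the reactant, rises to a double bond in the enamine. The oxygen-oxygen bond and the carbonyl group are drawn the same on both sides. All four reacting atoms are linked in sequence, C2 to C4, C4 to C3, C3 to O6, and the new bond joins O6 back to C2. At the saddle point the reacting atoms form a ring of four atoms.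

The saddle point and the minima on both sides of it were optimised at B3LYP-D3(BJ)/def2-SVP; every other level is applied as single points on those geometries. How high is the barrier for exchanging two single bonds across such a ring, and where do the two ends of the path lie relative to each other? How does the answer differ among the levels applied? For what follows, energies are given in electronic energy at B3LYP-D3(BJ)/def2-SVP in the gas phase, unless something else is named, and a barrier is counted from the minimum at the reactant end of the path. The optimised structures yield a 52.9 kcal/mol barrier in electronic energy above the minimum at the reactant end of the path at B3LYP-D3(BJ)/def2-SVP in the gas phase. The two ends of the path are separated by a reaction energy in electronic energy between the minima at the two ends of the path at B3LYP-D3(BJ)/def2-SVP in the gas phase that comes to -2.3 kcal/mol. What does the dispersion term contribute? On the same geometries, the next calculation returns a 53.1 kcal/mol barrier in electronic energy above the minimum at the reactant end of the path at B3LYP/def2-SVP//B3LYP-D3(BJ)/def2-SVP in the gas phase, and at B3LYP-D3(BJ)/def2-SVP, in electronic energy, the D3(BJ) dispersion term moves the barrier, counted from the minimum at the reactant end of the path, by 0.3 kcal/mol, which counts as about the same. The same level has a reaction energy in electronic energy between the minima at the two ends of the path at B3LYP/def2-SVP//B3LYP-D3(BJ)/def2-SVP in the gas phase that comes to -4.2 kcal/mol.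

The next level in turn pairs another functional with a triple-zeta basis set. It returns a 58.4 kcal/mol barrier in electronic energy above the minimum at the reactant end of the path at M06-2X/def2-TZVP//B3LYP-D3(BJ)/def2-SVP in the gas phase. As for the shift, going from B3LYP-D3(BJ)/def2-SVP to M06-2X/def2-TZVP//B3LYP-D3(BJ)/def2-SVP, in electronic energy in the gas phase, raises the barrier, counted from the minimum at the reactant end of the path, by 5.5 kcal/mol. For the products against the reactant this level has a reaction energy in electronic energy between the minima at the two ends of the path at M06-2X/def2-TZVP//B3LYP-D3(BJ)/def2-SVP in the gas phase that comes to -1.1 kcal/mol. The remaining level keeps that basis set and changes the functional once again. Here the calculation finds a 56.3 kcal/mol barrier in electronic energy above the minimum at the reactant end of the path at ωB97M-V/def2-TZVP//B3LYP-D3(BJ)/def2-SVP in the gas phase, alongside a reaction energy in electronic energy between the minima at the two ends of the path at ωB97M-V/def2-TZVP//B3LYP-D3(BJ)/def2-SVP in the gas phase that comes to -0.5 kcal/mol. Against the level of the geometry, going from B3LYP-D3(BJ)/def2-SVP to ωB97M-V/def2-TZVP//B3LYP-D3(BJ)/def2-SVP, in electronic energy in the gas phase, raises the barrier, counted from the minimum at the reactant end of the path, by 3.4 kcal/mol.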